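A: In `[CH:8](COc1c2[C@@]3(C(C(C(C)=O)=C(C=C3Oc2c2c(OC3(NC2=O)CCCC3)[c:5]1)O)=O)C)=[CH2:1]>>C12Oc3c4C(NC5(Oc4[c:5]4c(OC[CH:8][CH2:1]4)c3[C@@]1(C(C(=C(C=2)O)C(C)=O)=O)C)CCCC5)=O`, the left side has a radical on the ring carbon C5, and the neighbouring ring carbon bears an allyloxy group whose alkene carbons are C8 and C1, with C1 at the terminus.

B: Which bonds change?

A: C1-C5 forms and C1-C8 becomes a single bond. In the product the unpaired electron stands on C8, inside the new ring. The drawing shows a six-membered ring closure by an aryl radical on an allyl group.

B: What would one expect from the structures alone?

A: The forecaster reasoned that an aryl radical would be very reactive and that attack at an unsubstituted terminal carbon would be easy. The short tether should exact a penalty, since the chain would have to twist to bring C1 toward the radical lobe. The transition state should be early, with a long forming bond and little distortion of the alkene. The tight ring geometry might shorten that bond slightly.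

B: How long is C1-C5 at the saddle, then?

A: The optimised structure shows C1-C5 of length 2.40 Å at the transition state and C1-C8 at 1.34 Å at the saddle point.

B: And the alkene bond in the reactant?

A: The reactant side gives C1-C8 of length 1.32 Å in the path's first minimum. As to the forming bond, the blind forecast of 2.31 Å for C1-C5 at the saddle lay 0.09 Å too short.

B: What is the barrier?

A: Barriers start from the starting minimum, as gas-phase electronic energy. The source of both energies and geometries is OrbMol v2 (a neural network potential). This step has a barrier that comes to 3.1 kcal/mol. The blind guess of 8.0 kcal/mol for the barrier lay 4.9 kcal/mol too high. The path started from one initial conformer.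

B: And the product?

A: The product shows C1-C5 measuring 1.51 Å at the product end of the path and C1-C8 at 1.48 Å at the end of the path. For the whole step there is a reaction energy that comes to -43.0 kcal/mol from one end of the path to the other. The potential approximates ωB97M-V in def2-TZVPD.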